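`CC(=O)OC[C:6]1=[CH:3][CH:10]=[CH:4][CH2:1][S:8](=O)(=O)[CH2:7]1`

Which bonds have to be made and broken? C1-S8 and C7-S8 break in `CC(=O)OC[C:6]1=[CH:3][CH:10]=[CH:4][CH2:1][S:8](=O)(=O)[CH2:7]1>>CC(=O)OC[C:6](/[CH:3]=[CH:10]\[CH:4]=[CH2:1])=[CH2:7].O=[S:8]=O`, and no pair of atoms that stood apart becomes bonded.

As drawn, from left to right, this step is a cheletropic loss of sulfur dioxide from a 2,7-dihydrothiepine 1,1-dioxide to a hexa-1,3,5-triene whose middle double bond is cis along the chain.

What does the ring look like? The reactant `CC(=O)OC[C:6]1=[CH:3][CH:10]=[CH:4][CH2:1][S:8](=O)(=O)[CH2:7]1` is a seven-membered ring of six carbons and one sulfur, running C6, C3, C10, C4, C1, S8, C7 and back to C6. S8 carries two doubly bonded oxygens. The ring's two double bonds are C3-C6 and C4-C10, and the single bond C3-C10 joins them.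

What sits at the reacting atoms? C1 bears two hydrogens and is bonded to C4. C7 bears two hydrogens and is bonded to C6, and C6 carries the acetoxymethyl group.

What is new in the products? S8 departs with its two oxygens as sulfur dioxide, `O=S=O`, and the ring opens to the chain `[CH2:1]=[CH:4]/[CH:10]=[CH:3]\[C:6](=[CH2:7])COC(C)=O`. C1-C4, C3-C10 and C6-C7 each rise to a double bond, while C3-C6 and C4-C10 each drop to a single bond. C1 and C7 are now the two methylene ends of the triene.

Gas phase, electronic energies, barriers from the reactant at its lowest located minimum; the geometries come from B3LYP-D3(BJ)/def2-SVP. This step's barrier reads 20.3 kcal/mol at B3LYP/def2-SVP and 21.9 kcal/mol at B3LYP-D3(BJ)/def2-SVP, a move by +1.6 kcal/mol. The median move among 137 steps of its class computed alike is +1.6 kcal/mol; eight of ten moves range from +0.9 kcal/mol to +1.8 kcal/mol: this step lies inside that span. The barrier at B3LYP-D3(BJ)/def2-SVP of a next step computed alike is estimated by its barrier at B3LYP/def2-SVP with the class's median added, give or take 0.7 kcal/mol: eight of ten or more of the counted steps lay inside. Taken as it is, this step's barrier at B3LYP/def2-SVP misses the one at B3LYP-D3(BJ)/def2-SVP by 1.6 kcal/mol; the class's median added gives a sum of 21.9 kcal/mol, 0.0 kcal/mol away: within the allowance. This step is one of the 137 steps counted. B3LYP-D3(BJ)/def2-SVP puts this step's barrier too low: on the same geometries ωB97M-V/def2-TZVP gives 39.0 kcal/mol.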